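The reactant `C[C:9](C)([O:1][CH:7]=[CH2:8])[CH:2]=[CH2:6]` is an ether: oxygen joins a vinyl group to a quaternary carbon that also carries two methyl groups and a second vinyl group. The product `C[C:9](C)=[CH:2][CH2:6][CH2:8][CH:7]=[O:1]` is an open-chain aldehyde with a trisubstituted alkene at the other end of the chain. As drawn, C8-C6 forms and O1-C9 breaks, and the reacting atoms meet in a ring of six atoms at the transition state, boat in shape.

Bond by bond, the Wiberg order (IAO basis, at B3LYP-D3(BJ)/def2-SVP) at the reactant end of the path, then at the transition state, then at the product end: C8-C6 0.00, 0.26, 0.99; O1-C9 0.89, 0.32, 0.00; C7-O1 1.09, 1.42, 1.94; C9-C2 0.99, 1.33, 1.86; C8-C7 1.86, 1.53, 1.00; C2-C6 1.97, 1.59, 1.03.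

O1-C9 is the bond from the ether oxygen to the carbon with the two methyl groups, and C8-C6 joins the two terminal methylene carbons of the vinyl groups. The computed bond orders show that among the bonds that form or break the one furthest along at the transition state is O1-C9, which breaks, at 64% of its change in bond order; the one least far along is C8-C6, which forms, at 26%.

Over the bonds that form or break (C8-C6 and O1-C9), and not over those that only change their order, the synchronicity at the transition state comes to 0.58; at 1 all of them would have gone through the same share of their change in bond order.

C8-C6 and O1-C9 make up 51% and 49% of the stretching of the two forming and breaking bonds in the transition state's imaginary mode (354i cm-1): about even shares.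

The IAO charges on the labelled atoms, at B3LYP-D3(BJ)/def2-SVP, in e, again at the reactant end of the path, the transition state and the product end: C8 -0.40, -0.35, -0.28; C7 0.07, 0.15, 0.27; O1 -0.34, -0.46, -0.37; C9 0.23, 0.19, 0.03; C2 -0.13, -0.17, -0.17; C6 -0.30, -0.22, -0.23.

O1 is the ether oxygen of the reactant and the carbonyl oxygen of the aldehyde, with C7 beside it throughout. In the calculation, on the way to the transition state O1 has become more negative by 0.12 e: the largest such shift among the labelled atoms.

Added up over the changing bonds that end at one atom, the Wiberg orders at the reactant end of the path, at the transition state and at the product end come to: O1 (O1-C9 and C7-O1): 1.98, 1.74, 1.94, lowest at the transition state.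

For this passage from the vinyl ether to the aldehyde the calculation gives a 33.3 kcal/mol barrier in electronic energy above the reactant at its lowest located minimum at ωB97M-V/def2-TZVP//B3LYP-D3(BJ)/def2-SVP in the gas phase.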